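How can one saddle point have several different barriers?

Good question, and we can answer it on one step, beginning with the structures. Here is the reaction as drawn: `CCOC(=O)/[CH:6]=[CH:5]\[CH:3]=[CH:4]/[CH:8]=[C:1]=O>>CCOC(=O)[C@H:6]1[CH:5]=[CH:3][CH:4]=[CH:8][C:1]1=O`. On the left, C1 is the ketene carbon, double-bonded to oxygen and to C8. C6 stands at the other end of the conjugated chain and carries the ethyl ester group, while its neighbour C5 bears a hydrogen and no other group. On the right, C1 is a ketone carbon and C6 is a ring carbon that still holds the ester group. The one new bond is C1-C6. C5-C6, C4-C3 and C1-C8 each drop to a single bond, and C3-C5 and C8-C4 each rise to a double bond. The product is drawn with a six-membered ring.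

The step drawn here, read from left to right, is a six-electron ring closure of a dienylketene to a cyclohexa-2,4-dienone.

From which point on the reactant side is the climb counted? What does each level of theory give on the same geometries? And what does a continuum solvent do to the number?

We need a convention before any number: unless something else is named, an energy here is an electronic energy at ωB97M-V/def2-TZVP on geometries from B3LYP-D3(BJ)/def2-SVP in the gas phase, and a barrier is counted from the reactant at its lowest located minimum. By that convention the step has an 18.0 kcal/mol barrier in electronic energy above the reactant at its lowest located minimum at ωB97M-V/def2-TZVP//B3LYP-D3(BJ)/def2-SVP in the gas phase.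

The path itself starts from a minimum of the reactant, and that minimum is a starting point of its own. Counted from it, the same saddle point has a 12.5 kcal/mol barrier in electronic energy above the minimum at the reactant end of the path at ωB97M-V/def2-TZVP//B3LYP-D3(BJ)/def2-SVP in the gas phase.

Now hold the geometries still and change the method. On the geometries optimised at B3LYP-D3(BJ)/def2-SVP, the saddle point's and those of the minima on both sides, the barrier in electronic energy above the reactant at its lowest located minimum in the gas phase comes to 16.1 kcal/mol at B3LYP-D3(BJ)/def2-SVP, 17.0 kcal/mol at M06-2X/6-31G(d), 17.0 kcal/mol at PBE0-D3(BJ)/def2-TZVP and 18.0 kcal/mol at ωB97M-V/def2-TZVP.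

Two of these can each be set beside the geometry's own level. Set against B3LYP-D3(BJ)/def2-SVP, M06-2X/6-31G(d)//B3LYP-D3(BJ)/def2-SVP moves the barrier, counted from the reactant at its lowest located minimum, by 0.9 kcal/mol, which counts as about the same, both in electronic energy in the gas phase. Next, set against B3LYP-D3(BJ)/def2-SVP, PBE0-D3(BJ)/def2-TZVP//B3LYP-D3(BJ)/def2-SVP moves the barrier, counted from the reactant at its lowest located minimum, by 0.9 kcal/mol, which counts as about the same, both in electronic energy in the gas phase.

Last comes the solvent. Going from the gas phase to a conductor-like polarizable continuum model of toluene at B3LYP-D3(BJ)/def2-SVP, in electronic energy, moves the barrier, counted from the reactant at its lowest located minimum, by 0.0 kcal/mol, which counts as about the same, and going from the gas phase to the SMD (solvation model based on density) continuum model of toluene at B3LYP-D3(BJ)/def2-SVP, in electronic energy, moves the barrier, counted from the reactant at its lowest located minimum, by 0.2 kcal/mol, which counts as about the same. Going from the gas phase to a conductor-like polarizable continuum model of acetonitrile at B3LYP-D3(BJ)/def2-SVP, in electronic energy, moves the barrier, counted from the reactant at its lowest located minimum, by 0.1 kcal/mol, which counts as about the same, and going from the gas phase to the SMD (solvation model based on density) continuum model of acetonitrile at B3LYP-D3(BJ)/def2-SVP, in electronic energy, moves the barrier, counted from the reactant at its lowest located minimum, by 0.1 kcal/mol, which counts as about the same.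

Where does the step lead? The step has a reaction energy of -26.4 kcal/mol in electronic energy between the minima at the two ends of the path at ωB97M-V/def2-TZVP//B3LYP-D3(BJ)/def2-SVP in the gas phase. The calculation gives a reaction energy of -23.6 kcal/mol in electronic energy between the minima at the two ends of the path at B3LYP-D3(BJ)/def2-SVP in the gas phase.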